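I begin with the rings of `Cn1cc(C(=O)c2nn(-c3ccccc3)n[c:4]2[NH:3][C:2](c2cn[nH]c2N)=[O:5])c2ccccc21`, compound P. A methylated indole and a triazole with a phenyl group on one ring nitrogen are joined through a ketone carbon. C4 belongs to that triazole and carries N3. C2 links N3 to a pyrazole, and an amino group sits on the pyrazole carbon beside that link. The axis is C2-N3, with O5 on C2 and H3 on N3. The step, each time, is a turn around the carbon-nitrogen bond of an N-aryl amide. I keep that axis in view throughout. Behind geometries and energies stands OrbMol v2 (a neural network potential). The side of O5 of compound P is held by C4 before the turn and by H3 after the turn.

Next comes `COc1nc[c:9]([NH:10][C:7]([C@H](C)[C@H]2CC[C@@H](c3ccnc4ccc(F)cc43)CC2)=[O:8])cn1`, compound Q. A pyrimidine with a methoxy group holds N10 through C9. The axis is C7-N10, with O8 on C7 and H10 on N10. C7 also carries a carbon with a methyl group, and that carbon leads to a cyclohexane ring. A fluorinated quinoline sits at the far end of the cyclohexane ring. C9 and H10 of compound Q trade places: C9 is on the side of O8 before the turn, H10 after the turn. A turn about C9-N10 of compound Q comes with the motion.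

Last I draw `C/C(=[N:15]\NC(=O)c1ccncc1)[C:16](=[O:11])[NH:14][c:12]1cccc(OC(F)(F)F)c1`, compound R. A phenyl ring with a trifluoromethoxy group at a meta position holds N14 through C12. The axis is C16-N14, with O11 on C16 and H14 on N14. C16 also carries an imine carbon with a methyl group. That imine carbon is double-bonded to N15, and N15 leads through a further nitrogen and a carbonyl group to a pyridine ring. The side of O11 of compound R is held by C12 before the turn and by H14 after the turn. N14-C12 of compound R turns as well on the way.

How do the barriers rank? The potential aims to copy ωB97M-V in def2-TZVPD. I take the energies in drawing order. Gas-phase electronic energy is meant, counted from the starting minimum. I find a saddle point 10.9 kcal/mol above the start for compound P. One starting conformer of each molecule was followed. C2-N3 of compound P goes from 1.38 Å before the turn to 1.45 Å in the transition structure and to 1.39 Å after the turn. The end of compound P lies 3.0 kcal/mol above the start.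

I move to the pyrimidine amide and reach a saddle point 16.2 kcal/mol above the start for compound Q. C7-N10 of compound Q moves from 1.37 Å through 1.46 Å in the transition structure to 1.38 Å. The end minus the start of compound Q comes to 0.5 kcal/mol, and the two count as level.

I finish with a climb of 21.3 kcal/mol to the saddle point for compound R. At the transition state C16-N14 of compound R comes to 1.43 Å; it is 1.36 Å before the turn and 1.36 Å after the turn. The distance H14···N15 of compound R is 2.1 Å before the turn, 3.3 Å at the transition state and 3.7 Å after the turn. The second minimum of compound R sits 7.8 kcal/mol above the first. Each molecule has a single computed saddle point here, and others may exist.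

Now I line up the barriers. The barriers rise in the order compound P, compound Q, compound R. I keep one caution beside that order. These are different molecules, so a gap in barrier need not come from the axis alone.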